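Look with me at the reaction as drawn, and at what sits on its reacting atoms: `C[C:2](=[CH2:3])[C:5](C)=[O:4].C[C:8]1=[CH:9]C1>>C[C:2]1=[C:5](C)[O:4][C@H:9]2C[C@@:8]2(C)[CH2:3]1`. The step drawn here, read from left to right, is a hetero-Diels-Alder reaction of a heterodiene with an alkene.

What is the molecule on the left with the oxygen? It is a ketone: C5 carries a methyl group and a double bond to O4. C5 is also joined to C2, which carries a methyl group of its own and a double bond to C3, a methylene end. And its partner? It is a methylcyclopropene, a three-membered ring with a double bond between C8 and C9. C8 carries a methyl group, C9 carries one hydrogen, and the third ring atom is a methylene group.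

Which bonds are new on the product side? Two bonds form: C3-C8 and O4-C9. Which are gone? No link between two atoms is lost outright, but C3-C2, C5-O4 and C8-C9 each drop to a single bond, while C2-C5 rises to a double bond. What stands on the right, then? It is one molecule, a six-membered ring of C2, C5, O4, C9, C8 and C3, which shares C8-C9 with a three-membered ring.

The geometries come from B3LYP-D3(BJ)/def2-SVP and stay the same at both levels; by reaction energy is meant the difference between the separate, relaxed molecules of the two sides; electronic energies in the gas phase are used throughout. This step's reaction energy reads -49.9 kcal/mol at B3LYP-D3(BJ)/def2-SVP and -42.7 kcal/mol at B3LYP-D3(BJ)/def2-TZVP, a shift of +7.2 kcal/mol. For this class (174 counted steps), the median shift is +7.1 kcal/mol and eight of ten fall between +6.6 kcal/mol and +7.9 kcal/mol; not among those counted, this step lies inside that span. With a further step of this class in hand, the reaction energy at B3LYP-D3(BJ)/def2-TZVP is estimated as the one at B3LYP-D3(BJ)/def2-SVP plus 7.1 kcal/mol, usually to within 0.8 kcal/mol (how far that span reaches from its median); the margin tells how well the one level can stand in for the other in this class, not how accurate either is. This step by the rule: -49.9 kcal/mol plus 7.1 kcal/mol comes to -42.8 kcal/mol; the value computed at B3LYP-D3(BJ)/def2-TZVP is -42.7 kcal/mol; the two values lie 0.1 kcal/mol apart, inside the margin.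

How often such an estimate holds was counted on some computed cases of the class; for further cases it may hold less often.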